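The diene `Cl/[CH:9]=[CH:4]/[CH:2]=[CH2:3]` has two ends with different neighbours: C3 is a methylene end, and C9 carries the chlorine. The alkene `COC(=O)[C:7](CO)=[CH2:8]` also has two unlike ends: C8 is a methylene end, and C7 carries both the ester group and the hydroxymethyl group.

Which end meets which? Two new bonds form in every case, and two pairings exist. In the meta pairing, C3-C7 and C9-C8 form, as in `Cl/[CH:9]=[CH:4]/[CH:2]=[CH2:3].COC(=O)[C:7](CO)=[CH2:8]>>COC(=O)[C@:7]1(CO)[CH2:3][CH:2]=[CH:4][C@@H:9](Cl)[CH2:8]1`. In the ortho pairing, C3-C8 and C9-C7 form, as in `Cl/[CH:9]=[CH:4]/[CH:2]=[CH2:3].COC(=O)[C:7](CO)=[CH2:8]>>COC(=O)[C@@:7]1(CO)[C@@H:9](Cl)[CH:4]=[CH:2][CH2:3][CH2:8]1`. In both pairings C2-C4 rises to a double bond, while C3-C2, C4-C9 and C7-C8 each drop to a single bond. Every product is a six-membered ring. In the meta products, C8 stands between C7 and C9; in the ortho products, C7 and C9 are bonded neighbours.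

Each pairing goes by two names, exo and endo, which gives four paths from the same two molecules. The exo meta path leads to `COC(=O)[C@]1(CO)CC=C[C@@H](Cl)C1`, the endo ortho path to `COC(=O)[C@]1(CO)CCC=C[C@@H]1Cl`, the exo ortho path to `COC(=O)[C@@]1(CO)CCC=C[C@@H]1Cl` and the endo meta path to `COC(=O)[C@]1(CO)CC=C[C@H](Cl)C1`. On all four, the reacting atoms form a ring of six atoms, with the ester carbonyl group s-cis to the reacting C7-C8 double bond. How high is the barrier on each path, and what sets the four transition states apart?

Bond orders at the transition state come next, and charges are IAO charges and bond orders are Wiberg bond orders in the IAO basis, at B3LYP-D3(BJ)/def2-SVP. How far has each new bond come on the exo meta path? In the optimised structure, C3-C7 has covered 26% of the way to its product bond order at the transition state of the exo meta path, and C9-C8 has covered 40% of the way to its product bond order. Energies now enter, and energies are given in electronic energy at ωB97M-V/def2-TZVP//B3LYP-D3(BJ)/def2-SVP in the gas phase, unless something else is named, and a barrier is counted from the separated molecules. That structure has a barrier of 18.1 kcal/mol in electronic energy above the separated molecules at ωB97M-V/def2-TZVP//B3LYP-D3(BJ)/def2-SVP in the gas phase on the exo meta path.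

The endo ortho path joins C3 to C8 and C9 to C7. How far have these two bonds come? Here C3-C8 has covered 51% of the way to its product bond order at the transition state of the endo ortho path, and C9-C7 has covered 20% of the way to its product bond order. The climb on this route comes out as a barrier of 17.4 kcal/mol in electronic energy above the separated molecules at ωB97M-V/def2-TZVP//B3LYP-D3(BJ)/def2-SVP in the gas phase on the endo ortho path.

The exo ortho path makes the same two bonds under its other name. Its structure answers in the same terms: C3-C8 has covered 45% of the way to its product bond order at the transition state of the exo ortho path, and C9-C7 has covered 24% of the way to its product bond order. The calculation gives a barrier of 16.8 kcal/mol in electronic energy above the separated molecules at ωB97M-V/def2-TZVP//B3LYP-D3(BJ)/def2-SVP in the gas phase on the exo ortho path.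

The endo meta path returns to the pairing of C3 with C7 and C9 with C8. At its saddle point, C3-C7 has covered 27% of the way to its product bond order at the transition state of the endo meta path, and C9-C8 has covered 42% of the way to its product bond order. This route has a barrier of 18.6 kcal/mol in electronic energy above the separated molecules at ωB97M-V/def2-TZVP//B3LYP-D3(BJ)/def2-SVP in the gas phase on the endo meta path.

How do the four barriers stand against each other? Across the series, the computed values span a range of 1.8 kcal/mol between the lowest and the highest value of the barrier in electronic energy above the separated molecules at ωB97M-V/def2-TZVP//B3LYP-D3(BJ)/def2-SVP in the gas phase in the series. What of the two ortho paths, set side by side? The barrier in electronic energy above the separated molecules at ωB97M-V/def2-TZVP//B3LYP-D3(BJ)/def2-SVP in the gas phase of the exo ortho path and that of the endo ortho path lie 0.6 kcal/mol apart, which counts as about the same. The exo ortho path and the endo ortho path lie too close to name a winner.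

And the ortho paths beside the meta paths? Within the exo pair, from the exo meta path to the exo ortho path the barrier in electronic energy above the separated molecules at ωB97M-V/def2-TZVP//B3LYP-D3(BJ)/def2-SVP in the gas phase goes down by 1.3 kcal/mol, from 18.1 kcal/mol to 16.8 kcal/mol. Across the other pair of names, the barrier in electronic energy above the separated molecules at ωB97M-V/def2-TZVP//B3LYP-D3(BJ)/def2-SVP in the gas phase on the endo ortho path, 17.4 kcal/mol, is lower than that on the endo meta path, 18.6 kcal/mol. Between exo meta and endo ortho, the barrier in electronic energy above the separated molecules at ωB97M-V/def2-TZVP//B3LYP-D3(BJ)/def2-SVP in the gas phase on the exo meta path, 18.1 kcal/mol, and that on the endo ortho path, 17.4 kcal/mol, are about the same.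

Where do the products stand? For the first two paths named, the calculation has a reaction energy of -46.7 kcal/mol in electronic energy between the separate, relaxed molecules of the two sides at ωB97M-V/def2-TZVP//B3LYP-D3(BJ)/def2-SVP in the gas phase on the exo meta path and a reaction energy of -46.0 kcal/mol in electronic energy between the separate, relaxed molecules of the two sides at ωB97M-V/def2-TZVP//B3LYP-D3(BJ)/def2-SVP in the gas phase on the endo ortho path. Beside these stand a reaction energy of -47.6 kcal/mol in electronic energy between the separate, relaxed molecules of the two sides at ωB97M-V/def2-TZVP//B3LYP-D3(BJ)/def2-SVP in the gas phase on the exo ortho path and a reaction energy of -47.7 kcal/mol in electronic energy between the separate, relaxed molecules of the two sides at ωB97M-V/def2-TZVP//B3LYP-D3(BJ)/def2-SVP in the gas phase on the endo meta path.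

Now the transition states themselves. Where on the way do they stand? In the calculation, the transition state is early in all four paths.

Which charges do the two alkene carbons carry there? The exo meta structure has a charge of -0.07 e on C7 at the transition state of the exo meta path and a charge of -0.25 e on C8. The exo ortho structure has a charge of -0.23 e on C8 at the transition state of the exo ortho path and a charge of -0.07 e on C7.

On the two ortho paths, which new bond has come further? At the transition state of the endo ortho path, C9-C7 is less advanced than C3-C8, and at the transition state of the exo ortho path, C3-C8 is further along than C9-C7.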